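The question is this: for the step from `C[C@]1(C2CC2)C[C@H]2N=C[C@@H]1N=N2` to `C[C@@]1(C2CC2)C=CN=CC1` and `N#N`, how high is the barrier, how long are the two breaking bonds at the transition state, and where on the path does that transition state stand?

At first sight the forecaster pictured a bridged azo compound that would shed its nitrogen bridge in one fragmentation. The labelled reactant is `C[C@]1(C2CC2)C[C@@H:6]2[N:8]=[N:2][C@H:7]1[CH:5]=[N:9]2`. Its two bridgehead carbons are C6 and C7, and three bridges join them. One bridge is the pair N8 and N2, with N8 on C6 and N2 on C7. Another is the pair C5 and N9, with C5 on C7, N9 on C6 and a double bond between C5 and N9. The remaining bridge is a methylene group on C6 and a quaternary carbon on C7, and this quaternary carbon bears the methyl group and the cyclopropyl group. In this step C7-N2 and N8-C6 break, N2-N8 rises to a triple bond, C7-C5 and C6-N9 rise to double bonds, and N9-C5 drops to a single bond. What remains is a six-membered ring that holds N9, the methylene group and the quaternary carbon.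

The step drawn here, read from left to right, is a retro-Diels-Alder loss of dinitrogen from the bicyclic adduct of an azine and an alkene.

The forecaster reasoned that the step should be strongly downhill. It argued that the triple bond of the leaving molecule would be stronger than the two carbon-nitrogen single bonds lost. The forecaster concluded that a reaction so exothermic should have an early transition state. It expected the two breaking bonds to be stretched past their normal length at that point, while the new triple bond and the new conjugation would still be partly formed. The forecaster judged that nitrogen should leave such a bridge easily, and it guessed one figure for the barrier. It guessed a length for each of the two breaking bonds as well.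

Now the calculation. What follows is electronic energy at ωB97M-V/def2-TZVP on geometries from B3LYP-D3(BJ)/def2-SVP in the gas phase wherever nothing else is named, with each barrier counted from the minimum at the reactant end of the path. From end to end, the step comes with a reaction energy of -38.3 kcal/mol in electronic energy between the minima at the two ends of the path at ωB97M-V/def2-TZVP//B3LYP-D3(BJ)/def2-SVP in the gas phase. Over the path from `C[C@]1(C2CC2)C[C@H]2N=C[C@@H]1N=N2`, the calculation gives a barrier in electronic energy above the minimum at the reactant end of the path at ωB97M-V/def2-TZVP//B3LYP-D3(BJ)/def2-SVP in the gas phase that comes to 10.4 kcal/mol. The blind forecast of 17.0 kcal/mol for the barrier in electronic energy above the minimum at the reactant end of the path at ωB97M-V/def2-TZVP//B3LYP-D3(BJ)/def2-SVP in the gas phase lies 6.6 kcal/mol over the calculated value.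

The geometry comes next. The path opens with a C7-N2 distance of 1.52 Å at the reactant end of the path and an N8-C6 distance of 1.51 Å. The optimised structure then has a C7-N2 distance of 1.87 Å at the transition state. The forecast of 2.18 Å for C7-N2 is 0.31 Å longer than the calculated value. The bond on the other bridgehead shows an N8-C6 distance of 1.78 Å. The forecast of 2.12 Å for N8-C6 is 0.34 Å longer than the calculated value. N8-C6 at the transition state, 1.78 Å, is shorter than C7-N2, 1.87 Å.

For the next question, by bond order is meant the Wiberg bond order in the IAO basis, by charge the IAO charge, at B3LYP-D3(BJ)/def2-SVP. The two bonds on their way out compare directly: the bond order of C7-N2 at the transition state, 0.56, and that of N8-C6, 0.59, are about the same. The leaving nitrogen pair shows N2-N8 with a bond order of 2.34 at the transition state. Within the ring the calculation finds C7-C5 with a bond order of 1.26, C6-N9 with a bond order of 1.27 and N9-C5 with a bond order of 1.57.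

The atoms of the two breaking bonds can be read in pairs of charges. The carbon bridgehead of the one bond has a charge of -0.09 e on C7 at the reactant end of the path and a charge of -0.11 e on C7 at the transition state. Its nitrogen partner has a charge of -0.10 e on N2 at the reactant end of the path and a charge of -0.06 e on N2 at the transition state. In the other bond, the nitrogen end has a charge of -0.11 e on N8 at the reactant end of the path and a charge of -0.07 e on N8 at the transition state. The carbon bridgehead there has a charge of 0.05 e on C6 at the reactant end of the path and a charge of 0.05 e on C6 at the transition state.

In terms of progress, C7-N2 stands at 40% of its change in bond order, and N8-C6 stands at 36% of its change in bond order. The two breaking bonds have made 38% of their change in bond order on average. C7-N2 and N8-C6 are about equally far along at the transition state, with a synchronicity of 0.95 at the transition state. The path has a single stage. On the position of the saddle point along this path, the blind forecast that the transition state would be early holds: this is an early transition state.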